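`C=[C:8]=[C:3](C)[C:2](N)(O)[NH2:4]`

Study notes, straight from the drawing. C2 carries four single bonds: one to a hydroxyl group, one to an unlabelled amino group, one to the amino nitrogen N4, and one to C3. Next door, C3 carries a methyl group and a double bond to C8. C8 has no hydrogen, and its second double bond goes to a terminal methylene carbon. So the reactant is an allene, with C8 as its central carbon and C2 attached to the methyl-bearing end.

The step to work through is `C=[C:8]=[C:3](C)[C:2](N)(O)[NH2:4]>>C=[C:8](/[C:3](C)=[C:2](/N)O)[NH2:4]`. The steps of its class are taken from two public data sets and computed anew: those in which the same pattern of bonds between the same elements forms, breaks and changes in order.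

Both sides carry the same atoms, and neither side has a formal charge: this is an isomerisation. N4 keeps its two hydrogens and changes its carbon partner. C2-N4 breaks. C8-N4 forms, on the central carbon of the allene. C3-C8 drops to a single bond, and C2-C3 rises to a double bond. C3 is bonded to both C2 and C8 on both sides of the arrow, and it keeps its methyl group. At the saddle point the reacting atoms C2, C3, C8 and N4 form a ring of four atoms. The unlabelled amino group and the hydroxyl group stay on C2, and the methylene carbon stays double-bonded to C8. The product is a diene: what is new is the amino group on C8, beside the methylene carbon, and C2 now bears its hydroxyl group and its remaining amino group on a double bond to C3.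

Electronic energies in the gas phase, barriers from the minimum at the reactant end of the path; both levels on geometries from B3LYP-D3(BJ)/def2-SVP. 44.8 kcal/mol at M06-2X/def2-TZVP, 43.2 kcal/mol at ωB97M-V/def2-TZVP: this step's barrier moves by -1.6 kcal/mol between the two. Among the 181 steps of its class computed alike the median move is -1.5 kcal/mol; between -2.2 kcal/mol and -0.9 kcal/mol lie eight of ten: this step lies inside that span. In eight of ten or more of these steps the class's median, added to the barrier at M06-2X/def2-TZVP, gave the barrier at ωB97M-V/def2-TZVP to within 0.7 kcal/mol: on a next step of the class computed alike allow for that much. This step's own sum, 43.3 kcal/mol, misses its barrier at ωB97M-V/def2-TZVP by 0.1 kcal/mol: within the allowance; without the median added the miss is 1.6 kcal/mol; this step is one of the 181 steps counted.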